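`[N-:9]=[N+:7]=[O:1].C[C:8](C1CCC1)=[CH2:6]`

On C8 of the alkene `[CH2:6]=[C:8](C)C1CCC1` sit a methyl group and a cyclobutyl ring, and a double bond joins C8 to C6, a methylene end with two hydrogens. Its partner `[N-:9]=[N+:7]=[O:1]` is a chain of three atoms: N9 at one end with a formal negative charge, N7 in the middle with a formal positive charge, and O1 at the other end, with double bonds drawn from N7 to both neighbours. With its labels, the whole reaction is `[N-:9]=[N+:7]=[O:1].C[C:8](C1CCC1)=[CH2:6]>>C[C@:8]1(C2CCC2)[N:9]=[N:7][O:1][CH2:6]1`. As drawn, from left to right, this step is a 1,3-dipolar cycloaddition of nitrous oxide to an alkene. Two bonds form, one from each end of the chain: O1 bonds to the methylene carbon C6, and N9 bonds to C8, the carbon with the two groups. O1-N7 drops to a single bond, and C6-C8 drops to a single bond. What is new in the product is a five-membered ring closed through O1, N7, N9, C8 and C6, with no formal charge left on either nitrogen. C8 now bears the methyl group, the cyclobutyl ring, N9 and C6, and it is drawn as a stereocentre. Barriers from the separated molecules, in electronic energy, in the gas phase, on geometries optimised at B3LYP-D3(BJ)/def2-SVP. -5.7 kcal/mol: by so much this step's barrier moves from B3LYP/def2-SVP, 30.0 kcal/mol, to B3LYP-D3(BJ)/def2-SVP, 24.3 kcal/mol. Computed alike, 284 steps of its class show a median move of -5.6 kcal/mol; eight of ten are found in the span from -6.5 kcal/mol to -4.7 kcal/mol: this step lies inside that span. For a next step computed alike expect the barrier at B3LYP-D3(BJ)/def2-SVP within 0.9 kcal/mol of its barrier at B3LYP/def2-SVP plus the class's median: in eight of ten cases or more a counted step stayed within the allowance. Before anything is added, this step's two barriers stand 5.7 kcal/mol apart; the class's median added gives a sum of 24.4 kcal/mol, 0.1 kcal/mol away: within the allowance. This step belongs to the 284 steps counted.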